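Here is the step as drawn: `[C@H]1([C@]2(c3cc(F)c(Cl)[c:3]c3N(C[CH:5]=[CH2:6])C2=O)N(N=C1C(C)(C)C)c1ccccc1)c1cc(ccc1)Cl>>C1(=NN([C@@]2(c3cc(F)c(Cl)[c:3]4c3N(C2=O)C[CH:5][CH2:6]4)[C@H]1c1cc(Cl)ccc1)c1ccccc1)C(C)(C)C`. C3 is a ring carbon with an open valence, flanked by the carbon that bears chlorine and the carbon that bears the ring nitrogen. That nitrogen carries the allyl group, with C5 and C6 joined by its double bond and C6 as the methylene end.

Which bonds change? C6-C3 forms, and C6-C5 drops to a single bond. In the product the open valence sits on C5. The change drawn is an attack of an aryl radical on an allyl group that makes a six-membered ring.

What should the closure cost? The forecaster reasoned that an aryl radical is very reactive. It expected a transition state with a long forming bond and little change in the alkene. The forecaster argued that the main cost should be geometric. The five-membered ring would pull the allyl group away from C3, and the chain would have to twist to meet the radical orbital. Freezing the rotations of the chain should add a further cost in free energy. The forecaster assumed that the ring constraint would not shorten the forming bond much.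

How long are the two bonds at the saddle point? The reactant has C6-C5 measuring 1.32 Å at the reactant end of the path. The transition state shows C6-C3 measuring 2.37 Å at the saddle point, alongside C6-C5 measuring 1.34 Å in the transition state. The forecast of 2.33 Å for C6-C3 ended up 0.04 Å too short.

How large is the barrier? Barriers start from the starting minimum, as gas-phase free energy (low modes after Grimme, at 298 K and 1 atm). The origin of both geometries and energies is a neural network potential, OrbMol v2. For this closure the computation finds a barrier of 4.3 kcal/mol. The blind forecast of 9.5 kcal/mol for the barrier was 5.2 kcal/mol too high. The path began from one starting conformer.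

What does the new ring look like? The product has C6-C3 at 1.51 Å at the product end of the path, with C6-C5 measuring 1.49 Å at the product end of the path. The balance of the step is a reaction energy of -38.9 kcal/mol, between the path's two minima. The potential aims to copy ωB97M-V with def2-TZVPD.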